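Let us start from the one thing we change: a single group on the aryl ring. In one member that ring carries a nitro group, in the other a methoxy group, and nothing else differs. We write the nitro reaction on the board with its labels: `C[C:8]#[N+:4][N-:5]c1ccc([N+](=O)[O-])cc1.FC(F)(F)[C:7]#[N:1]>>C[c:8]1[n:4][n:5](-c2ccc([N+](=O)[O-])cc2)[c:7](C(F)(F)F)[n:1]1`. The methoxy member starts instead from `COc1ccc([N-:5][N+:4]#[C:8]C)cc1`, and the molecule it meets is the same in both members, `[N:1]#[C:7]C(F)(F)F`. Two bonds form, C8-N1 and N5-C7. The drawn product has a five-membered ring holding three nitrogens and two carbons.

Where does the varied group stand? It sits on the aryl ring, para to the ring carbon bonded to N5. N5 gains a bond, the ring carbon next to it gains none, and the varied group lies beyond that carbon, across the ring. So the change is further off, on an atom that belongs to neither new bond and is next to neither.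

What does a change at that distance do to the barrier? Does it reach one new bond and pass the other by? Does it touch the charge on a reacting atom? And where does the step end?

For the energies, unless something else is named, barriers are counted from the separated molecules and given in electronic energy, in the gas phase, at ωB97M-V/def2-TZVP//B3LYP-D3(BJ)/def2-SVP. In the calculation, going from the methoxy member to the nitro member raises the barrier in electronic energy above the separated molecules at ωB97M-V/def2-TZVP//B3LYP-D3(BJ)/def2-SVP in the gas phase by 1.8 kcal/mol, from -0.4 kcal/mol to 1.4 kcal/mol.

Now we look at each transition state, and for what follows, by bond order is meant the Wiberg bond order in the IAO basis, by charge the IAO charge, at B3LYP-D3(BJ)/def2-SVP. N5 carries the aryl ring. The bond to ask about now is N5-C7. The optimised structures have lengths of 2.26 Å for C8-N1 and 2.21 Å for N5-C7 at the transition state of the methoxy member, and lengths of 2.20 Å for C8-N1 and 2.23 Å for N5-C7 at the transition state of the nitro member. Setting the two side by side, the two members are about the same in the N5-C7 distance, the charge on N5, the charge on N1 and the charge on C7, all at the transition state.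

Then comes the other new bond: C8-N1 at the transition state of the methoxy member, 2.26 Å, is longer than that bond at the transition state of the nitro member, 2.20 Å. On C8 itself, the charge on C8 at the transition state of the nitro member, 0.18 e, is more positive than that at the transition state of the methoxy member, 0.14 e.

How evenly do the two new bonds come in within each member? At the transition state of the methoxy member, N5-C7 and C8-N1 are about equally far along, and N5-C7 and C8-N1 are about equally far along at the transition state of the nitro member. Along the path, the transition state is early in both members.

And the end of the step? The reaction energy in electronic energy between the separate, relaxed molecules of the two sides at ωB97M-V/def2-TZVP//B3LYP-D3(BJ)/def2-SVP in the gas phase for the nitro member, -85.0 kcal/mol, is higher than that for the methoxy member, -91.6 kcal/mol.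

Does the barrier go along with the C8-N1 distance at the transition state?

In this pair the lower barrier in electronic energy above the separated molecules at ωB97M-V/def2-TZVP//B3LYP-D3(BJ)/def2-SVP in the gas phase goes with the longer C8-N1 distance at the transition state.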